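What becomes of the barrier of this step once it is corrected, and what margin do I keep on a further step of the same sort?

Let us start from the drawing, `CC[C:2](C)(C)[C:6](C)(N)[OH:4]>>C[C:6](N)=[O:4].CC[CH:2](C)C`, where C6 carries a methyl group, an amino group, the hydroxyl oxygen O4 and the neighbouring carbon C2, while C2 carries an ethyl group and two methyl groups. This step is classed by the bonds that change in it: a carbon-hydrogen bond forms, a carbon-carbon bond breaks, a hydrogen-oxygen bond breaks and a carbon-oxygen single bond becomes a double bond; the other members are steps that start from one molecule, taken from two public data sets and computed anew, that share this pattern. The class takes in which changing bonds share an atom and leaves out all else in a structure; in size the members go up to 10 non-hydrogen atoms.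

Now the step itself, patiently. The reactant is one open-chain molecule of nine non-hydrogen atoms, and neither C2 nor C6 bears a hydrogen. H4 is bonded to O4, two atoms away from C2. C6-C2 breaks, which parts the molecule in two. O4-H4 breaks and C2-H4 forms, with H4 passing from oxygen to carbon. C6-O4 rises to a double bond. At the saddle point the reacting atoms C2, C6, O4 and H4 form a ring of four atoms. Two molecules come out of the one: the amide `C[C:6](N)=[O:4]`, where C6 now bears three groups and O4 is a carbonyl oxygen, and the alkane `CC[CH:2](C)C`, where C2 now bears the former H4.

B3LYP-D3(BJ)/def2-SVP, gas phase, for energies, geometries and harmonic frequencies alike; in this class one molecule passes through the saddle point, and both barriers count from the minimum at the reactant end of the path. At absolute zero the vibrations still hold energy, the zero-point energy; its change up to the saddle point corrects the electronic barrier. In electronic energy the barrier is 65.1 kcal/mol, with zero-point energy 59.8 kcal/mol: this step's correction comes to -5.3 kcal/mol. Among 191 steps of this class the correction runs from -5.7 kcal/mol to -3.9 kcal/mol in four cases of five, with -4.9 kcal/mol as its median; the step told here lies inside that range. A margin of 1.0 kcal/mol around the electronic barrier less 4.9 kcal/mol took in at least four in five of these steps: keep it for a further step. For this step the median correction gives 60.2 kcal/mol, the computed barrier 59.8 kcal/mol: a gap of 0.4 kcal/mol, inside the margin.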